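Note to self, start from the drawing: `O=c1o[cH:7][cH:4][cH:2][cH:3]1.CCO[C:5](C)=[CH2:8]>>CCO[C@@:5]1(C)[C@H:7]2OC(=O)[C@H:3]([CH:2]=[CH:4]2)[CH2:8]1`. In the ring of `O=c1[cH:3][cH:2][cH:4][cH:7]o1`, C3 sits next to the carbonyl carbon and C7 carries the ring oxygen. In `[CH2:8]=[C:5](C)OCC`, C5 carries the ethoxy group and a methyl group, and C8 is a plain methylene end. As drawn, from left to right, this step is a Diels-Alder reaction of a 2-pyrone with an alkene. Two bonds form, C3-C8 and C7-C5; C8-C5, C2-C3 and C4-C7 drop to single bonds and C2-C4 rises to a double bond.

From the structures alone one would expect the lactone carbonyl to pull electron density out of the ring and the ethoxy group to push density onto C8. The forecaster reasoned that C8 would be the nucleophilic end of the alkene and mistook C3 for the electrophilic end of the ring, which is in fact C7; on that premise, C3-C8 should change before C7-C5. C5 should stay back from C7 since it becomes a quaternary centre. The ethoxy oxygen should stabilise the positive charge building on C5. On the same mistaken view, the ring oxygen should make C7 less electrophilic than C3, though C7 is really the more electrophilic of the two. The forecaster concluded that the path would have one transition state and no intermediate, since a zwitterionic alternative would be poorly stabilised. The barrier should lie below that of unactivated partners, though the loss of conjugation in the pyrone should raise it somewhat. The transition state should be central, roughly midway along the path.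

Now the path, with two conventions for these notes. By bond order is meant the Wiberg bond order in the IAO basis. What follows is electronic energy at B3LYP-D3(BJ)/def2-SVP in the gas phase, with each barrier counted from the complex of the two partners, wherever nothing else is named.

Watch C3-C8 and C7-C5 on the climb: the point at 5% of the stretch of the path in which the bonds change has an electronic energy at B3LYP-D3(BJ)/def2-SVP in the gas phase of 14.5 kcal/mol above the complex of the two partners, with 2.56 Å for C3-C8 (bond order 0.07), 2.62 Å for C7-C5 (0.05).

Where does the transition state lie? The transition state comes at 49% of the stretch of the path in which the bonds change. The blind forecast that the transition state would be central holds: early or late is judged here by the bond orders: on average the two forming bonds have come 43% of their way at the transition state (early under 40%, late over 60%), which makes it central; the place on the way, in per cent of the stretch, is a second measure.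

How high is the barrier? The calculation gives a 32.6 kcal/mol barrier in electronic energy above the complex of the two partners at ωB97M-V/def2-TZVP//B3LYP-D3(BJ)/def2-SVP in the gas phase. Beside it stands a 29.6 kcal/mol barrier in electronic energy above the complex of the two partners at B3LYP-D3(BJ)/def2-SVP in the gas phase. The blind forecast of 18.0 kcal/mol for the barrier in electronic energy above the complex of the two partners at B3LYP-D3(BJ)/def2-SVP in the gas phase proved 11.6 kcal/mol too low.

Do C3-C8 and C7-C5 change in step or one after the other? C3-C8 reaches half of its change at 51% of the stretch of the path in which the bonds change, and C7-C5 reaches half of its change at 56% of that stretch. The blind forecast that C3-C8 would change before C7-C5 along the path stays open: the calculation does not settle it. The forecast that the path would run in one stage holds: the path has a single stage.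

C3-C8 and C7-C5 once more: the point at 99% of the stretch of the path in which the bonds change has an electronic energy at B3LYP-D3(BJ)/def2-SVP in the gas phase of 2.2 kcal/mol below the complex of the two partners, with 1.66 Å for C3-C8 (bond order 0.92), 1.69 Å for C7-C5 (0.87). At 99% of that stretch the path is not yet at its end: the energy there lies 7.5 kcal/mol above the minimum at the product end of the path. The path as a whole comes out with a -9.7 kcal/mol reaction energy in electronic energy between the minima at the two ends of the path at B3LYP-D3(BJ)/def2-SVP in the gas phase. On the same geometries the more reliable ωB97M-V/def2-TZVP gives this step a reaction energy of -16.7 kcal/mol.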